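Which groups sit at the reacting atoms can be read from the step as drawn, `N[C:8](=O)[NH:9]O[CH:4]=[O:2]>>N[C:8](=O)[O:2][CH:4]1O[NH:9]1`. Steps of two public data sets, computed anew, with the same pattern of forming, breaking and order-changing bonds between the same elements make up its class. The reactant is an open chain with no ring. At one end of the molecule stands C8, the carbon of a carbamoyl group: it bears an amino group and a doubly bonded oxygen, and its third bond runs to N9. N9 carries one hydrogen and a single bond to an oxygen atom that has no label. That oxygen links N9 to C4, the carbon of a formyl group, which bears one hydrogen and is doubly bonded to O2, the other end of the chain. The reactant holds no bond between C8 and O2, and none between N9 and C4. The amino group, the doubly bonded oxygen on C8 and the linking oxygen keep their bonds throughout. N9-C8 breaks, and the carbamoyl group leaves N9. C8-O2 forms, and that group now stands on O2. N9-C4 forms as well, between two atoms that the linking oxygen already joins. C4-O2 drops to a single bond. New in the product is a three-membered ring of C4, N9 and the oxygen that linked them. C4 now bears its hydrogen, the two ring atoms and O2; N9 bears its hydrogen and the two ring atoms; O2 bridges C4 and C8, and C8 retains its amino group and its doubly bonded oxygen. At the saddle point the reacting atoms form a ring of four atoms. Gas phase, electronic energies, barriers from the minimum at the reactant end of the path; the geometries come from B3LYP-D3(BJ)/def2-SVP. This step's barrier reads 66.2 kcal/mol at M06-2X/def2-TZVP and 65.5 kcal/mol at ωB97M-V/def2-TZVP, a move by -0.7 kcal/mol. That move has a median of -0.6 kcal/mol in its class (96 steps computed alike) and runs from -2.4 kcal/mol to +0.5 kcal/mol in eight of ten: this step lies inside that span. In eight of ten or more of these steps the class's median, added to the barrier at M06-2X/def2-TZVP, gave the barrier at ωB97M-V/def2-TZVP to within 1.8 kcal/mol: on a next step of the class computed alike allow for that much. This step's own sum, 65.6 kcal/mol, misses its barrier at ωB97M-V/def2-TZVP by 0.1 kcal/mol: within the allowance; with nothing added the two barriers lie 0.7 kcal/mol apart; this step is itself among the 96 steps counted.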